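The question is how high the barrier of the step `C[Se:1]c1ccc(C(F)(F)F)cc1.C[C:5](=[O:8])[O:3][OH:2]>>C[Se@:1](c1ccc(C(F)(F)F)cc1)=[O:2].C[C:5]([OH:8])=[O:3]` stands and what its transition state looks like. The first thought of the forecaster on seeing the structures was that Se1 should attack the outer peroxide oxygen O2 as a nucleophile.

The step drawn here, read from left to right, is an oxidation of a selenide to the selenoxide by a peracid. Partner A is `C[Se:1]c1ccc(C(F)(F)F)cc1`, which bears Se1, and partner B is `C[C:5](=[O:8])[O:3][OH:2]`, which bears O2, O3, C5, H2 and O8. In the drawing, O2 carries H2, O3 is joined to C5, and O8 is the carbonyl oxygen on C5. The methyl group and the aryl ring with its trifluoromethyl group stay on selenium. Se1-O2 forms and H2-O8 forms, while O2-H2 and O2-O3 break. C5-O8 drops to a single bond and O3-C5 rises to a double bond.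

The forecaster reasoned that selenium was large, soft and polarizable, and therefore a very good nucleophile toward the peroxide oxygen. The forecaster expected a strongly exothermic step because a strong selenium-oxygen bond and a stabilized acid would replace a weak oxygen-oxygen bond. The forecaster judged that the trifluoromethyl group would lower the nucleophilicity of selenium somewhat, and it assumed that this effect should stay small. The forecaster concluded that all this pointed to a modest barrier and an early transition state.

For the transition state itself, the forecaster pictured O2-O3 stretched beyond its normal length but still unbroken. H2 was expected to sit mainly on O2 and to have begun its move toward O8 only slightly. The forecaster assumed that proton transfer would lag oxygen transfer. It reasoned that the hydroxyl hydrogen would already lean toward the carbonyl oxygen inside the peracid, so that the shift should cost little extra.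

Now to the calculation, and to the energies. For these, the level is ωB97M-V/def2-TZVP//B3LYP-D3(BJ)/def2-SVP in the gas phase and the energies are given in electronic energy, unless something else is named; a barrier is counted from the complex of the two partners. The overall step comes with a reaction energy in electronic energy between the minima at the two ends of the path at ωB97M-V/def2-TZVP//B3LYP-D3(BJ)/def2-SVP in the gas phase that comes to -34.5 kcal/mol. One height on the profile is a 3.5 kcal/mol barrier in electronic energy above the separated molecules at B3LYP-D3(BJ)/def2-SVP in the gas phase. The height that the question asks for is a 22.7 kcal/mol barrier in electronic energy above the complex of the two partners at ωB97M-V/def2-TZVP//B3LYP-D3(BJ)/def2-SVP in the gas phase. The blind forecast of 11.0 kcal/mol for the barrier in electronic energy above the complex of the two partners at ωB97M-V/def2-TZVP//B3LYP-D3(BJ)/def2-SVP in the gas phase came out 11.7 kcal/mol too low.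

The cost of reaching the saddle point can be divided between the partners. The electronic distortion energy of partner A at B3LYP-D3(BJ)/def2-SVP in the gas phase, 1.8 kcal/mol, is smaller than that of partner B, 22.4 kcal/mol. Opposite these stands an electronic interaction energy of -20.6 kcal/mol between the two distorted partners at the transition state at B3LYP-D3(BJ)/def2-SVP in the gas phase. The frontier orbitals offer the HOMO of partner A at -6.0 eV at B3LYP-D3(BJ)/def2-SVP and the LUMO of partner B at -0.4 eV at B3LYP-D3(BJ)/def2-SVP. The gap from the HOMO of partner A to the LUMO of partner B at B3LYP-D3(BJ)/def2-SVP, 5.6 eV, is smaller than the gap from the HOMO of partner B to the LUMO of partner A at B3LYP-D3(BJ)/def2-SVP, 6.8 eV.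

The geometry comes next, beginning with the peroxide link. The path has O2-O3 at 1.43 Å at the reactant end of the path and then O2-O3 at 1.80 Å at the transition state. The forecast of 1.88 Å for O2-O3 came out 0.08 Å too long, which counts as a hit. On the receiving side of the proton, the path closes with H2-O8 at 1.01 Å at the product end of the path, and the saddle point has H2-O8 at 1.69 Å at the transition state. The forecast of 1.60 Å for H2-O8 came out 0.09 Å too short, which counts as a hit. The bond that the proton must leave appears as O2-H2 at 0.99 Å at the reactant end of the path and then O2-H2 at 1.00 Å at the transition state. At selenium the structure has Se1-O2 at 2.28 Å, then Se1-O2 at 1.67 Å at the product end of the path.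

Electrons and bond progress remain to be examined. Here by bond order is meant the Wiberg bond order in the IAO basis, by charge the IAO charge, at B3LYP-D3(BJ)/def2-SVP. Charge flows between the two molecules: partner A has given up 0.40 e of charge at the transition state, and partner B has taken up 0.40 e of charge at the transition state. Selenium begins as Se1 with a charge of 0.22 e at the reactant end of the path and appears at the saddle point as Se1 with a charge of 0.48 e at the transition state. The oxygen on C5 that loses the peroxide link begins as O3 with a charge of -0.16 e at the reactant end of the path and appears there as O3 with a charge of -0.33 e at the transition state.

How far has each bond come? O2-O3 stands at 44% of its change in bond order, and Se1-O2 stands at 36% of its change in bond order. H2-O8 stands at 9% of its change in bond order, and O2-H2 stands at 7% of its change in bond order. As for the sequence, along the path the bonds change in one stage, and the structure has a synchronicity of 0.56 at the transition state. Along the path H2-O8 lags behind Se1-O2, and along the path H2-O8 and O2-H2 change together. The four forming and breaking bonds have made 24% of their change in bond order on average at the transition state. The blind forecast that the transition state would be early holds: the saddle point is early.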